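`N#CC[N:9]=[N+:4]=[N-:2].C/[CH:1]=[CH:5]/C>>C[C@H:1]1[N:9](CC#N)[N:4]=[N:2][C@@H:5]1C`

`N#CC[N:9]=[N+:4]=[N-:2].C/[CH:1]=[CH:5]/C#N>>C[C@@H:1]1[N:9](CC#N)[N:4]=[N:2][C@H:5]1C#N`

The two reactions drawn here belong to one class: read from left to right, each is a 1,3-dipolar cycloaddition of an azide to an alkene.

Same in both: the azide is cyanomethyl azide, a chain of three nitrogens, N9, N4 and N2, drawn with a formal plus on N4 and a formal minus on N2. N9 carries a methylene group, and that methylene carries a nitrile. The alkene partner has a trans C1-C5 double bond, and C1 bears a methyl group in both reactions. Two bonds form, N9-C1 and N2-C5. C1-C5 drops to a single bond, N9-N4 drops to a single bond, and no bond breaks as drawn.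

The one group that is changed sits on C5. The methyl member has a methyl group there, which makes its alkene a trans butene. The cyano member has a cyano group there, which makes its alkene a trans unsaturated nitrile. C5 is itself a reacting atom and takes on the new bond N2-C5. The changed group stands directly on an atom that gains a bond.

Each product is a triazoline, a ring of five atoms: N9, N4, N2, C5 and C1. N4 and N2 are drawn doubly bonded in it, N9 keeps the cyanomethyl group, and C1 and C5 are stereocentres.

The numbers compared are barriers at B3LYP-D3(BJ)/def2-SVP in the gas phase; either member's barrier starts from the separated molecules; at 1.0 kcal/mol or less a gap counts as too close to call; both kinds of energy rest on the geometries computed at B3LYP-D3(BJ)/def2-SVP, and the harmonic frequencies are computed there too; 298.15 K and 1 atm, ideal gas, are the conditions of the free energies; two freely moving molecules have become one body at the saddle point, which trades translation and rotation for vibration, and the free energy counts this trade where the electronic energy does not.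

The barriers in electronic energy are 12.5 kcal/mol for the methyl member and 13.0 kcal/mol for the cyano member, a gap of 0.5 kcal/mol: too close to call.

In free energy the calculation gives 25.7 kcal/mol for the methyl member and 27.0 kcal/mol for the cyano member, a gap of 1.3 kcal/mol with the methyl member as the lower.

The barriers move by +13.2 kcal/mol for the methyl member and by +14.0 kcal/mol for the cyano member between electronic energy and free energy; taken as the cyano member's barrier less the methyl member's, the gap is +0.5 kcal/mol in electronic energy and +1.3 kcal/mol in free energy, a move of 0.8 kcal/mol.

With 490 pairs of 505 reactions of this class counted, the same change of the kind of energy moves a barrier by 13.8 kcal/mol in the median and a pair's gap by 0.5 kcal/mol, sizes without sign; eight of ten gaps move by 1.0 kcal/mol or less; among the 278 pairs with a called gap in electronic energy the order is the same in free energy for 222, the other way round for none and too close to call for 56; the count holds this pair too.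

Turning to a further pair of the class, the gap in free energy is estimated as the gap in electronic energy, plus or minus 1.0 kcal/mol in eight cases of ten; a single barrier is another matter: its median move, 13.8 kcal/mol, is at least twice the gap's, 0.5 kcal/mol; the 1.0 kcal/mol comes from the spread of the gaps' moves and holds nothing of the error of the harmonic treatment.

This pair's own move of the gap, 0.8 kcal/mol, lies within the 1.0 kcal/mol of eight in ten; too close to call in electronic energy, the pair's order is called in free energy: the methyl member has the lower barrier.

How often such an estimate holds was counted on some computed cases of the class; for further cases it may hold less often.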